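The forecaster could see the structures, the bonds that change, the level of theory and the medium; it could see no number of the calculation. Energies, lengths and charges were all out of its view. The step as drawn is `C[C:4](C)([S@@+:7](c1ccc(C#N)cc1)[CH2-:8])[CH3:9]>>N#Cc1ccc([S:7][CH3:8])cc1.C[C:4](C)=[CH2:9]`. As drawn, from left to right, this step is an alpha',beta elimination of a free sulfonium ylide over five centres, the ylide carbon taking the beta hydrogen, giving an alkene and a sulfide. Reading the drawing, S7 bears a formal positive charge and three carbon groups: the aryl ring with its para cyano group, the carbanionic carbon C8, and the quaternary carbon C4 of a tert-butyl group. C9 is one of the three methyl carbons on C4, and H9 is one of the hydrogens on C9. H9-C8 forms, H9-C9 breaks and C4-S7 breaks, so one bond forms and two break. C9-C4 rises to a double bond, and C8 ends as the methyl carbon of a neutral sulfide.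

The forecaster pictured C8 reaching back over sulfur to take H9 from C9 as C4-S7 stretched. It judged the cyclic geometry of this motion comfortable. The forecaster reasoned that the electrons of H9-C9 would become the new pi bond between C4 and C9. It reasoned too that the electrons of C4-S7 would collapse onto sulfur. The forecaster thought that a positively charged sulfur should hold a tertiary carbon weakly. It argued that a reactant with separated charges would already lie high in energy, and that the ridge to the neutral products should therefore not be tall. The forecaster expected C4-S7 to be clearly elongated at the transition state. It expected H9 to be in mid-transfer between C9 and C8. The forecaster concluded that bond making and bond breaking would be balanced, and that the transition state would sit in the middle of the path.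

How high is the ridge to the products? What follows is electronic energy at ωB97M-V/def2-TZVP on geometries from B3LYP-D3(BJ)/def2-SVP in the gas phase, with each barrier counted from the minimum at the reactant end of the path, wherever nothing else is named. The transition state of this step has a single imaginary frequency of 315i cm-1. The calculation gives a barrier that comes to 19.2 kcal/mol above the minimum at the reactant end of the path, in electronic energy at ωB97M-V/def2-TZVP//B3LYP-D3(BJ)/def2-SVP in the gas phase. The blind forecast of 20.0 kcal/mol for the barrier in electronic energy above the minimum at the reactant end of the path at ωB97M-V/def2-TZVP//B3LYP-D3(BJ)/def2-SVP in the gas phase lies 0.8 kcal/mol over the calculated value and counts as a hit. For the step as a whole, the figure is a -36.8 kcal/mol reaction energy between the minima at the two ends of the path, in electronic energy at ωB97M-V/def2-TZVP//B3LYP-D3(BJ)/def2-SVP in the gas phase.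

How far does the bond to the tertiary carbon stretch? The optimised structures set C4-S7 measuring 1.93 Å at the reactant end of the path beside C4-S7 measuring 2.40 Å at the transition state. The forecast of 2.35 Å for C4-S7 is 0.05 Å shorter than the calculated value and counts as a hit. The new bond to hydrogen comes next, with H9-C8 measuring 1.85 Å, against H9-C8 measuring 1.10 Å at the product end of the path. The blind forecast of 1.40 Å for H9-C8 at the transition state is 0.45 Å shorter than the calculated value. The remaining bond at H9 appears with H9-C9 measuring 1.10 Å at the reactant end of the path, against H9-C9 measuring 1.18 Å at the transition state. H9-C8 makes up 78% of the stretching of the three forming and breaking bonds in the imaginary mode.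

How far has each bond come at the top of the ridge? For this question, bond orders are Wiberg bond orders in the IAO basis and charges are IAO charges, at B3LYP-D3(BJ)/def2-SVP. The hydrogen transfer appears as a bond order of 0.20 for H9-C8 at the transition state and a bond order of 0.76 for H9-C9. The carbon frame shows a bond order of 0.37 for C4-S7 and a bond order of 1.18 for C9-C4. At the sulfur end of the ylide unit, the calculation has S7 with a charge of 0.70 e at the reactant end of the path, next to S7 with a charge of 0.48 e at the transition state. At the carbon end it has C8 with a charge of -0.81 e at the reactant end of the path, next to C8 with a charge of -0.67 e at the transition state. H9-C8 stands at 21% of its change in bond order, and H9-C9 stands at 21% of its change in bond order. C4-S7 stands at 52% of its change in bond order. On average the three forming and breaking bonds stand at 31% of their change in bond order. The blind forecast that the transition state would be central does not hold: the transition state is early.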